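`COC(=O)[CH:3]=[N+:6]=[N-:7].NC(=O)[CH:1]=[CH2:2]`

I start with the ring. At the saddle point the reacting atoms C3, N6, N7, C1 and C2 form a ring of five atoms. Three of them come from `COC(=O)[CH:3]=[N+:6]=[N-:7]`, the diazo compound with a methyl ester group on C3. Two come from `NC(=O)[CH:1]=[CH2:2]`, where C1 carries the amide group and C2 is the methylene end.

Now the bonds. C3-C2 forms. N7-C1 forms. Those are the two new bonds, and both ends of the three-atom unit are used. C3-N6 drops to a single bond. C2-C1 drops to a single bond. The formal charges on N6 and N7 are gone in the product. What I get is `COC(=O)[C@@H:3]1[N:6]=[N:7][C@@H:1](C(N)=O)[CH2:2]1`, a five-membered ring with the ester group on one carbon and the amide group on the other, the methylene between them.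

I fix the whole step: `COC(=O)[CH:3]=[N+:6]=[N-:7].NC(=O)[CH:1]=[CH2:2]>>COC(=O)[C@@H:3]1[N:6]=[N:7][C@@H:1](C(N)=O)[CH2:2]1`. The geometries come from B3LYP-D3(BJ)/def2-SVP, saddle point and minima alike. Every other level is a single point on those structures.

What is open? How high is the barrier? How does the number differ when I change the level? I need a convention for the energies, and I state it once: barriers are counted from the separated molecules; unless something else is named they are given in electronic energy, in the gas phase, at B3LYP-D3(BJ)/def2-SVP.

The shifts come next, level by level. The calculation finds that, in electronic energy in the gas phase, the change from B3LYP-D3(BJ)/def2-SVP to B3LYP/6-31G(d)//B3LYP-D3(BJ)/def2-SVP raises the barrier, counted from the separated molecules, by 5.6 kcal/mol. I commit to that and go on.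

I turn to the next name on my list. Here, in electronic energy in the gas phase, the change from B3LYP-D3(BJ)/def2-SVP to M06-2X/6-311+G(d,p)//B3LYP-D3(BJ)/def2-SVP raises the barrier, counted from the separated molecules, by 2.5 kcal/mol.

Two levels remain. For the one, in electronic energy in the gas phase, the change from B3LYP-D3(BJ)/def2-SVP to ωB97M-V/def2-TZVP//B3LYP-D3(BJ)/def2-SVP raises the barrier, counted from the separated molecules, by 3.4 kcal/mol. For the other, in electronic energy in the gas phase, the change from B3LYP-D3(BJ)/def2-SVP to ωB97X-D/6-311+G(d,p)//B3LYP-D3(BJ)/def2-SVP raises the barrier, counted from the separated molecules, by 3.5 kcal/mol.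

Four shifts are noted. I give no verdict among these levels; this is one saddle point seen through several levels.

Now the barriers themselves. I want them side by side, each with its own name attached. In the computed series, with the saddle point and the minima on both sides kept as optimised at B3LYP-D3(BJ)/def2-SVP, the barrier in electronic energy above the separated molecules in the gas phase comes to 10.1 kcal/mol at B3LYP-D3(BJ)/def2-SVP, 15.7 kcal/mol at B3LYP/6-31G(d), 12.6 kcal/mol at M06-2X/6-311+G(d,p), 13.5 kcal/mol at ωB97M-V/def2-TZVP and 13.6 kcal/mol at ωB97X-D/6-311+G(d,p).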